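Start with the two partners as drawn. The imine `[H]/[N:4]=[C:8](/C)C(C)C` has its double bond between N4 and C8. N4 carries one hydrogen. C8 carries a methyl group and an isopropyl group. The other partner is hydrazine, `[NH2:3][NH2:1]`, with two nitrogens, N1 and N3, joined by a single bond, each bearing two hydrogens. The products are the amine `CC(C)[CH:8](C)[NH2:4]` and the diazene `[H]/[N:3]=[N:1]/[H]`, so two hydrogens change owner. H1 leaves N1 and ends on C8: N1-H1 breaks and C8-H1 forms. H3 leaves N3 and ends on N4: N3-H3 breaks and N4-H3 forms. In the drawings C8-N4 drops to a single bond and N1-N3 rises to a double bond. The reacting atoms close a ring of six atoms at the transition state.

What would one expect from the drawings alone? The forecaster reasoned that the two hydrogens are unlike each other. It thought that H3 travels from nitrogen to nitrogen and that N4 is the basic end of the double bond, so this transfer should be the easy one. The forecaster expected the transfer of H1 to carbon to be the costly part, and it expected the alkyl groups on C8 to add somewhat to that cost. From this it guessed that N3-H3 would change before N1-H1. The forecaster pictured both transfers as parts of one event, so it expected a path in one stage. The forecaster argued that the driving force should pull the transition state toward the reactant side, and it argued that the new bond to carbon should already be partly made there. Weighing the two, it guessed a central transition state. For the height of the climb it assumed a value typical of such double transfers.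

Now the walk along the path. Two conventions come in front: unless something else is named, an energy here is an electronic energy at B3LYP-D3(BJ)/def2-SVP in the gas phase, and a barrier is counted from the complex of the two partners, and bond orders are Wiberg bond orders in the IAO basis and charges are IAO charges.

Near the reactant end the thing to look at is how close each hydrogen stands to its new partner: at 2% of the stretch of the path in which the bonds change the electronic energy at B3LYP-D3(BJ)/def2-SVP in the gas phase is 5.5 kcal/mol above the complex of the two partners, with C8-H1 at 2.06 Å (bond order 0.03), N4-H3 at 1.84 Å (0.08), N1-H1 at 1.03 Å (0.90), N3-H3 at 1.03 Å (0.84).

Next comes the top. The calculation finds a barrier of 31.9 kcal/mol in electronic energy above the complex of the two partners at B3LYP-D3(BJ)/def2-SVP in the gas phase. On the same geometry the second method gives a barrier of 43.3 kcal/mol in electronic energy above the complex of the two partners at ωB97M-V/def2-TZVP//B3LYP-D3(BJ)/def2-SVP in the gas phase. On the height of the climb, the blind forecast of 30.0 kcal/mol for the barrier in electronic energy above the complex of the two partners at B3LYP-D3(BJ)/def2-SVP in the gas phase came out 1.9 kcal/mol too low, which counts as a hit.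

Where on the path does this top sit? The transition state lies at 50% of the stretch of the path in which the bonds change. As to its position, the blind forecast that the transition state would be central holds: judged by how far the bond changes have come, the transition state is central.

Do the two hydrogens go over one by one? For the pair around H3, N3-H3 reaches half of its change at 44% of the stretch of the path in which the bonds change, and N4-H3 reaches half of its change at 44% of that stretch. For the pair around H1, N1-H1 reaches half of its change at 54% of that stretch, and C8-H1 reaches half of its change at 54% of that stretch. The sequence: the blind forecast that N3-H3 would change before N1-H1 along the path has the numbers leaning for it: they put N3-H3 ahead, though not by enough on every measure for a firm call. The forecast that the path would run in one stage holds: along the path the bonds change in one stage.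

Beyond the top, look at the same four bonds again, now with both hydrogens near their new atoms: at 74% of the stretch of the path in which the bonds change the electronic energy at B3LYP-D3(BJ)/def2-SVP in the gas phase is 19.2 kcal/mol above the complex of the two partners, with C8-H1 at 1.13 Å (bond order 0.77), N4-H3 at 1.05 Å (0.84), N1-H1 at 1.61 Å (0.15), N3-H3 at 1.83 Å (0.09).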